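`O=[N+]([O-])c1ccc([C:8]#[N+:9][O-:1])cc1.FC(F)(F)[C:3]#[CH:7]`

Start with what sits on the reacting atoms. On one partner, C8 carries a benzene ring with a nitro group at the position opposite to C8. C8 is triple-bonded to N9, N9 has a formal plus charge, and O1, bonded to N9, has a formal minus charge. On the other partner, a terminal alkyne, C3 bears a trifluoromethyl group and C7 bears a hydrogen.

Here is the pair and what the drawing makes of it: `O=[N+]([O-])c1ccc([C:8]#[N+:9][O-:1])cc1.FC(F)(F)[C:3]#[CH:7]>>O=[N+]([O-])c1ccc(-[c:8]2[n:9][o:1][cH:7][c:3]2C(F)(F)F)cc1`.

The step drawn here, read from left to right, is a 1,3-dipolar cycloaddition of a nitrile oxide to an alkyne.

Two bonds form, C8-C3 and O1-C7. The two alkyne carbons differ, and the drawing tells you which way round they join: the carbon with the trifluoromethyl group goes to C8, the carbon with the hydrogen goes to O1. The product as drawn has a new five-membered ring, with the nitrophenyl group and the trifluoromethyl group on neighbouring ring carbons. On the left of the arrow, C8-N9 and C3-C7 are drawn as triple bonds; on the right, each is a ring bond. The formal charges on N9 and O1 are gone from the drawn product.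

Three things stay open for a chemist holding this drawing: where the top of the path lies, how high it is, and how far the new bonds have come there.

Some conventions come first: unless the sentence names something else, read every energy as electronic energy at B3LYP-D3(BJ)/def2-SVP in the gas phase and every barrier as measured from the complex of the two partners. The bond orders are of Wiberg's kind, in the IAO basis and the charges are IAO charges.

Now look at C8-C3 and O1-C7 on the climb: once 24% of the stretch of the path in which the bonds change lies behind, the electronic energy at B3LYP-D3(BJ)/def2-SVP in the gas phase has come to 14.4 kcal/mol above the complex of the two partners; C8-C3 measures 2.34 Å (bond order 0.20), O1-C7 measures 2.24 Å (0.20).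

Where does the transition state lie? The transition state is reached at 28% of the stretch of the path in which the bonds change.

How high is that point? The calculation finds a barrier that comes to 14.5 kcal/mol above the complex of the two partners, in electronic energy at B3LYP-D3(BJ)/def2-SVP in the gas phase. Beside it stands a barrier that comes to 16.2 kcal/mol above the complex of the two partners, in electronic energy at ωB97M-V/def2-TZVP//B3LYP-D3(BJ)/def2-SVP in the gas phase.

Is this transition state early or late? Early or late is judged here by the bond orders: on average the two forming bonds have come 20% of their way at the transition state (early under 40%, late over 60%), which makes it early; the place on the way, in per cent of the stretch, is a second measure.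

The path has a single stage.

Now take C8-C3 and O1-C7 again, at a point beyond the transition state: once 77% of the stretch of the path in which the bonds change lies behind, the electronic energy at B3LYP-D3(BJ)/def2-SVP in the gas phase has come to 29.9 kcal/mol below the complex of the two partners; C8-C3 measures 1.71 Å (bond order 0.94), O1-C7 measures 1.68 Å (0.88).

The path goes on beyond the point at 77% of that stretch: the energy there is still 49.1 kcal/mol above the minimum at the product end of the path. The step as drawn carries a -79.0 kcal/mol reaction energy between the minima at the two ends of the path, in electronic energy at B3LYP-D3(BJ)/def2-SVP in the gas phase.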